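`FC(F)(F)c1cccc([S@H+:9][SiH2-:8])c1`

In the left-hand structure sulfur S9 has three neighbours: a carbon of a benzene ring, the hydrogen H9 and the silicon Si8. The same ring bears a trifluoromethyl group meta to S9, and Si8 has three neighbours of its own: S9 and two hydrogens. The reaction as drawn is `FC(F)(F)c1cccc([S@H+:9][SiH2-:8])c1>>FC(F)(F)c1cccc([S:9][SiH3:8])c1`. The step drawn here, read from left to right, is a shift of a hydrogen from sulfur to silicon in the Lewis adduct of a silylene with a single thiol molecule, the second half of the insertion into the S-H bond, computed in the gas phase. The reactant `FC(F)(F)c1cccc([SH+:9][SiH2-:8])c1` carries two formal charges on neighbouring atoms, plus on S9 and minus on Si8. The product `FC(F)(F)c1cccc([S:9][SiH3:8])c1` carries none. The S9-H9 bond breaks and the Si8-H9 bond forms, and H9 passes from S9 to Si8. In the product S9 has two neighbours, the ring carbon and Si8. Si8 now has four neighbours: S9, the former H9 and the two hydrogens it held from the start. The structures are the gas-phase ones throughout, and a solvent model is laid on them in single-point calculations; barriers are told in electronic energy, at B3LYP-D3(BJ)/def2-SVP; the zero of every barrier is the reactant at its lowest located minimum. This step's barrier is 11.6 kcal/mol in the gas phase and 13.7 kcal/mol in a conductor-like polarizable continuum model of toluene, a shift of +2.1 kcal/mol with the change of medium. Among the steps counted for the class, 141 in all, eight of ten shifts lie from +1.5 kcal/mol to +2.4 kcal/mol, around a median of +2.0 kcal/mol; this step is one of the counted; it lies within that span. As for a further step of this class, its barrier in the gas phase plus 2.0 kcal/mol stands for the one in the conductor-like model of toluene, plus or minus 0.5 kcal/mol (so far does the span reach from its median); the margin tells how well the one medium's barrier can stand in for the other's, nothing on the continuum model's accuracy. This step's barrier by the rule is 11.6 kcal/mol plus 2.0 kcal/mol, which is 13.6 kcal/mol, beside 13.7 kcal/mol computed in the conductor-like model of toluene, so that 0.1 kcal/mol lies between the two, inside the margin; with nothing added the gap would be 2.1 kcal/mol.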